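`[CH:5]#[N+:6][NH-:2].C/[CH:4]=[CH:7]/C1CCC1`

Five atoms make the ring in which the bonds change: C5, N6 and N2 from one partner, C4 and C7 from the other. I read a scheme atoms first, and the scheme here is `[CH:5]#[N+:6][NH-:2].C/[CH:4]=[CH:7]/C1CCC1>>C[C@H:4]1[CH:5]=[N:6][NH:2][C@@H:7]1C1CCC1`. The step drawn here, read from left to right, is a 1,3-dipolar cycloaddition of a nitrile imine to an alkene.

On the left, the first partner is a three-atom chain. C5 carries one hydrogen and a triple bond to N6, N6 carries the formal plus charge, and N2, joined to N6, carries one hydrogen and the formal minus charge. The other partner is an alkene with a double bond C4-C7: a methyl group sits on C4 and a cyclobutyl group on C7.

On the right, C5-C4 and N2-C7 are new bonds and the chain and the alkene have become one ring. C4-C7 drops to a single bond. C5 and N6 are drawn with a double bond between them, N2 keeps its hydrogen, and the formal charges are gone. That is all the drawing tells me: which atoms end up joined. It leaves open what anyone planning this step wants to know: how high the climb is and where along the way the top stands.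

Charges are IAO charges and bond orders are Wiberg bond orders in the IAO basis, and here the level is B3LYP-D3(BJ)/def2-SVP in the gas phase, energies are told in electronic energy and a barrier is measured from the complex of the two partners, save where something else is named.

Where does the transition state lie? The transition state is reached at 29% of the stretch of the path in which the bonds change. How far have the bond changes come there? Judged by how far the bond changes have come at the transition state, 23% on average (under 40% early, over 60% late), the transition state is early; the per cent of the stretch says where it lies on the way, which is another measure. How high is it? The climb comes out as a 12.4 kcal/mol barrier in electronic energy above the complex of the two partners at B3LYP-D3(BJ)/def2-SVP in the gas phase. Next to it stands a 14.2 kcal/mol barrier in electronic energy above the complex of the two partners at ωB97M-V/def2-TZVP//B3LYP-D3(BJ)/def2-SVP in the gas phase. The path runs in one stage.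

Two pairs of atoms carry the new ring, C5 with C4 and N2 with C7. How far apart do they stand on the far side of the transition state? 50% of the way along the stretch of the path in which the bonds change, the electronic energy at B3LYP-D3(BJ)/def2-SVP in the gas phase lies 5.5 kcal/mol above the complex of the two partners; C5-C4 measures 1.96 Å (bond order 0.61), N2-C7 measures 2.30 Å (0.44). How far apart do C5 and C4, and N2 and C7, stand near the close of the stretch? 96% of the way along that stretch, the energy lies at -39.7 kcal/mol; C5-C4 measures 1.54 Å (bond order 0.97), N2-C7 measures 1.73 Å (0.87). The point at 96% of that stretch is not the path's end: its energy stands 16.0 kcal/mol above the minimum at the product end of the path. The step as drawn has a reaction energy that comes to -55.7 kcal/mol in electronic energy between the minima at the two ends of the path at B3LYP-D3(BJ)/def2-SVP in the gas phase.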